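Let us put the labelled structures on the board and look at what sits around the reacting atoms: `C[C@@H:1]1[O:9][CH:7]=[C:2]1c1ccc([N+](=O)[O-])cc1>>C/[CH:1]=[C:2](\c1ccc([N+](=O)[O-])cc1)[CH:7]=[O:9]`. C1 carries a methyl group and a hydrogen, C2 carries the nitrophenyl group, and C7 carries a hydrogen. O9 is joined to both C1 and C7. The ring as drawn has four atoms. The step drawn here, read from left to right, is a four-electron ring opening of a 2H-oxete.

Now we go round the ring and list the changes. O9-C1 breaks, and that is the one bond lost as drawn. O9-C7 rises to a double bond, C2-C1 rises to a double bond, and C7-C2 drops to a single bond. So the ring becomes an open chain, with the aldehyde end at C7 and the methyl-bearing end at C1. This leaves us with several open questions. How far has O9-C1 stretched at the saddle point? How far have the other three bonds come by then? Does the charge on O9 or on C1 shift on the way there? And how high is the climb?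

We need one convention for the bonds: the bond orders are of Wiberg's kind, in the IAO basis and the charges are IAO charges, at B3LYP-D3(BJ)/def2-SVP. The optimised reactant has O9-C1 measuring 1.49 Å at the reactant end of the path. The saddle point, with a single imaginary frequency of 570i cm-1, has O9-C1 measuring 2.00 Å at the transition state. Across the breaking bond we find an O9-C1 bond order of 0.49. O9-C1 stands at 49% of its change in bond order. Around the ring we then read an O9-C7 bond order of 1.44, a C2-C1 bond order of 1.19 and a C7-C2 bond order of 1.40.

Where does this point lie between reactant and product? The transition state is central, and along the path the bonds change in one stage.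

For the charges, we set a charge of -0.35 e on O9 at the reactant end of the path beside a charge of -0.40 e on O9 at the transition state. At the carbon end of the breaking bond, we compare a charge of 0.12 e on C1 at the reactant end of the path with a charge of 0.11 e on C1 at the transition state.

Now the climb. The level is ωB97M-V/def2-TZVP//B3LYP-D3(BJ)/def2-SVP in the gas phase and the energies are given in free energy (harmonic, 1 M), unless something else is named; a barrier is counted from the minimum at the reactant end of the path. Reaching the saddle point takes a barrier in free energy (harmonic, 1 M) above the minimum at the reactant end of the path at ωB97M-V/def2-TZVP//B3LYP-D3(BJ)/def2-SVP in the gas phase that comes to 24.2 kcal/mol. And where does the step end? The open-chain product lies at a reaction energy in free energy (harmonic, 1 M) between the minima at the two ends of the path at ωB97M-V/def2-TZVP//B3LYP-D3(BJ)/def2-SVP in the gas phase that comes to -20.9 kcal/mol.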